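In `NOC(=O)[CH2:2][O:3][CH:7]=O>>NOC(=O)[CH:2]=[O:3].O=[CH2:7]`, what does the barrier come to in two kinds of calculation, and what allowance do I make on a next step of its class?

Start with the bonds to be made and broken, which the labels give directly: C7-H2 forms, C2-H2 breaks and C7-O3 breaks. The steps classed with this one are steps that start from one molecule, taken from two public data sets and computed anew; they share one pattern of bonds with it: a carbon-hydrogen bond forms, a carbon-hydrogen bond breaks, a carbon-oxygen bond breaks and a carbon-oxygen single bond becomes a double bond. The sorting looks at the changing bonds and at which of them share an atom, at nothing beyond in the molecule; the members hold up to 9 non-hydrogen atoms.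

Now look at the molecule itself. The reactant, `NOC(=O)[CH2:2][O:3][CH:7]=O`, is a formate ester. Its formyl carbon C7 bears one hydrogen and a doubly bonded oxygen, and the ester oxygen O3 ties C7 to the methylene carbon C2. Besides O3, C2 bears H2, one other hydrogen and a carbonyl carbon. That carbonyl carbon belongs to a second ester group, whose single-bonded oxygen carries an amino group, so the chain ends in a nitrogen-oxygen bond. H2 passes from C2 to C7, the two carbons on either side of O3. At the saddle point H2, C2, O3 and C7 form a ring of four atoms. C2-O3 rises to a double bond, and the one molecule comes apart into two. C7 now bears the former H2 beside its own hydrogen and oxygen, which makes `C=O` formaldehyde. In `NOC(=O)[CH:2]=[O:3]`, C2 is an aldehyde carbon.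

Barriers from the minimum at the reactant end of the path, in electronic energy, in the gas phase, on geometries optimised at B3LYP-D3(BJ)/def2-SVP. Between M06-2X/def2-TZVP and ωB97M-V/def2-TZVP this step's barrier moves by -2.2 kcal/mol: from 81.8 kcal/mol to 79.6 kcal/mol. Its class, 64 steps computed alike, has a median of -2.3 kcal/mol for that change, with eight of ten from -2.9 kcal/mol to -1.5 kcal/mol: this step lies inside that span. The barrier at ωB97M-V/def2-TZVP of a next step computed alike is estimated by its barrier at M06-2X/def2-TZVP with the class's median added, give or take 0.8 kcal/mol: the sum lay that near in eight of ten or more of the steps counted. 2.2 kcal/mol is this step's miss with nothing added, 0.1 kcal/mol its miss with the median added (81.8 kcal/mol gives 79.5 kcal/mol, against 79.6 kcal/mol at ωB97M-V/def2-TZVP); the second is within the allowance. This step is itself among the 64 steps counted.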